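As drawn in `c1n(-c2ccccc2)nc(-c2ccc(cc2)OC)c1/C=C/C([C:7]([O-:9])=O)=O.C[CH2:3][Br:5]>>c1cc(ccc1)-n1nc(c(/C=C/C(=O)[C:7](=O)[O:9][CH2:3]C)c1)-c1ccc(OC)cc1.[Br-:5]`, one bond has to form, O9-C3, and one has to break, C3-Br5. What happens here is a displacement of halide from an alkyl halide by a carboxylate. In the substrate, O9 is the oxygen of the carboxylate group that bears the formal negative charge, and it is bonded to C7. C7 is bonded in turn to a ketone carbonyl carbon, and a carbon-carbon double bond joins that ketone to a five-membered ring with two adjacent nitrogens. This ring carries a phenyl group and a methoxyphenyl group. In the bromoethane, C3 is a methylene carbon that bears a methyl group and Br5. In the products, O9 carries the ethyl group, so the carboxylate has become an ethyl ester, and the formal negative charge sits on Br5 as bromide. These structures leave several questions open. How long are the two reacting bonds at the transition state? Do O9, C3 and Br5 lie on a line? What becomes of C7-O9, the bond that joins O9 to the substrate? Which partner gives up electrons? How high does the barrier lie?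

The saddle point shows lengths of 2.09 Å for O9-C3 and 2.45 Å for C3-Br5 in the transition structure. Two reference lengths frame these values: C3-Br5 at 1.99 Å at the path's start and O9-C3 at 1.46 Å at the product end of the path. Around C3, the computed structure shows an angle O9-C3-Br5 of 162° at the saddle. How far have the bonds changed in electronic terms? Here GFN2-xTB provided both the charges and the Wiberg bond orders. The saddle point carries a bond order of 0.29 for O9-C3 in the transition state and a bond order of 0.52 for C3-Br5. On the carboxylate side, the same structure has a bond order of 1.40 for C7-O9. The charges of the two partners answer the question of electron supply: the substrate has given up charge at the saddle point, and the bromoethane has taken up charge at the saddle point.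

The height of the step remains. For this energy, the zero is the partners' complex, with gas-phase electronic energy, save where noted. The origin of both geometries and energies is the neural network potential OrbMol v2. The calculation assigns the step a 13.2 kcal/mol barrier. A single starting conformer stands behind the barrier. The potential approximates ωB97M-V/def2-TZVPD.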